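On seeing the structures, the forecaster thought of a plain backside displacement at a primary carbon. The reaction as drawn is `[N-:8]=[N+:9]=[N-:3].COC[CH2:1][Br:4]>>COC[CH2:1][N:8]=[N+:9]=[N-:3].[Br-:4]`. An end nitrogen of the azide ion, N8, has to bond to the methylene carbon C1, and the bromine Br4 has to leave that carbon as bromide. N8-C1 forms and C1-Br4 breaks; the rest of the methoxyethyl chain is drawn the same on both sides of the arrow.

The forecaster reasoned that the way to the rear of C1 would be fairly open, with one carbon neighbour only. It reasoned that the ether oxygen, being one carbon further along, would pull some electron density away from C1 by induction. The forecaster concluded that the barrier should therefore lie somewhat above that of a plain primary alkyl bromide, yet still in the ordinary range for an anion displacing bromide in a polar aprotic medium. For the geometry, the forecaster assumed that both partial bonds would be stretched beyond their normal lengths by the usual share for a displacement of this kind, and it guessed the two distances on that footing. The forecaster argued that a good leaving group and an anionic nucleophile would spread the charge over both ends, so that the transition state should be neither early nor late but central.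

Now to what the calculation has for the same questions, beginning with names: partner A is `[N-:8]=[N+:9]=[N-:3]`, which bears N3, N8 and N9, and partner B is `COC[CH2:1][Br:4]`, which bears C1 and Br4. The geometry comes next. In the starting bromide the optimised structure has C1-Br4 measuring 1.99 Å at the reactant end of the path. At the saddle point the calculation finds C1-Br4 measuring 2.48 Å at the transition state. On the leaving-group distance: the forecast of 2.45 Å for C1-Br4 is 0.03 Å shorter than the calculated value and counts as a hit. The bond to nitrogen is the other distance to look at. The saddle point shows N8-C1 measuring 2.27 Å, and the finished azide has N8-C1 measuring 1.48 Å at the product end of the path. The blind forecast of 2.05 Å for N8-C1 at the transition state is 0.22 Å shorter than the calculated value. The line of attack is bent somewhat, with an angle N8-C1-Br4 of 162° at the transition state.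

How far has each bond come at that point? A word on definitions is needed here: charges are IAO charges and bond orders are Wiberg bond orders in the IAO basis, at B3LYP-D3(BJ)/ma-def2-SVP (with p functions on hydrogen). By that count the structure carries an N8-C1 bond order of 0.25 at the transition state and a C1-Br4 bond order of 0.50. Put as progress, N8-C1 has made 26% of its change in bond order, while C1-Br4 has made 48% of its change in bond order. The bromine carries -0.14 e on Br4 at the reactant end of the path and -0.61 e on Br4 at the transition state. The attacking nitrogen has -0.64 e on N8 at the reactant end of the path and -0.54 e on N8 at the transition state. For the pair of bonds as a whole, on average the two forming and breaking bonds stand at 37% of their change in bond order. As for where the saddle point sits along the way, the blind forecast that the transition state would be central does not hold: the transition state is early.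

What does it cost to get there? The convention comes before any energy: energies are given in electronic energy with zero-point energy at ωB97M-V/def2-TZVP//B3LYP-D3(BJ)/ma-def2-SVP (with p functions on hydrogen) in a conductor-like polarizable continuum model of acetonitrile, unless something else is named, and a barrier is counted from the separated molecules; the geometries were optimised in that medium too. Splitting the climb into its parts, the 0.2 kcal/mol of electronic energy to distort partner A, the 21.5 kcal/mol of electronic energy to distort partner B and the electronic interaction energy of -7.9 kcal/mol between them add up to the barrier of 13.8 kcal/mol in electronic energy above the separated molecules at B3LYP-D3(BJ)/ma-def2-SVP (with p functions on hydrogen) in a conductor-like polarizable continuum model of acetonitrile. The overall change from the starting materials to the alkyl azide and bromide is a -21.6 kcal/mol reaction energy in electronic energy with zero-point energy between the separate, relaxed molecules of the two sides at ωB97M-V/def2-TZVP//B3LYP-D3(BJ)/ma-def2-SVP (with p functions on hydrogen) in a conductor-like polarizable continuum model of acetonitrile. The height to be judged is a barrier in electronic energy with zero-point energy above the separated molecules at ωB97M-V/def2-TZVP//B3LYP-D3(BJ)/ma-def2-SVP (with p functions on hydrogen) in a conductor-like polarizable continuum model of acetonitrile that comes to 17.0 kcal/mol. The blind forecast of 18.0 kcal/mol for the barrier in electronic energy with zero-point energy above the separated molecules at ωB97M-V/def2-TZVP//B3LYP-D3(BJ)/ma-def2-SVP (with p functions on hydrogen) in a conductor-like polarizable continuum model of acetonitrile lies 1.0 kcal/mol over the calculated value and counts as a hit.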